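Which groups sit on or next to the reacting atoms in `COC(=O)[C:6]1=[C:3](COC(C)=O)[O:9][C:4](=[O:8])[C:7]1=[O:1]>>COC(=O)[C:6]([C:3](COC(C)=O)=[O:9])=[C:7]=[O:1].[C-:4]#[O+:8]`? The step drawn here, read from left to right, is a loss of carbon monoxide from a furan-2,3-dione to an alpha-oxoketene.

What is the reactant? It is a five-membered ring with one oxygen atom in it. C3 carries an acetoxymethyl group and C6 carries a methyl ester group, and these two carbons share the double bond of the ring. C4 and C7 are carbonyl carbons, with O8 on C4 and O1 on C7. They are bonded to each other, and O9 links C4 to C3.

What stands on the product side? One product is an open-chain ketene. Its C7 bears O1 and is joined by a double bond to C6, and C6 also bears the methyl ester group and C3. C3 is a ketone carbon here, double-bonded to O9 and carrying the acetoxymethyl group. The other product is carbon monoxide, made up of C4 and O8, drawn with a triple bond, a negative formal charge on carbon and a positive one on oxygen.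

Which bonds are gone? O9-C4 breaks and C4-C7 breaks: these are the two ring bonds at C4.

Which bonds are new? No bond forms between atoms that are unbonded in the reactant. Among the bonds that remain, O9-C3 rises to a double bond, C7-C6 rises to a double bond, and C6-C3 drops to a single bond. C4-O8, double in the reactant, is triple in carbon monoxide.

Only the level of the energy changes: the geometries are those of B3LYP-D3(BJ)/def2-SVP; all energies are electronic energies in the gas phase; a reaction energy is the difference between the separate, relaxed molecules of the two sides. This step's reaction energy reads 17.1 kcal/mol at B3LYP-D3(BJ)/def2-SVP and 10.6 kcal/mol at B3LYP-D3(BJ)/def2-TZVP: the reaction energy shifts by -6.5 kcal/mol. Among the 350 steps counted for this class, the median shift is -6.6 kcal/mol, with eight of ten between -7.7 kcal/mol and -6.1 kcal/mol; this step is among those counted and lies inside that span. For a further step of this class, take 6.6 kcal/mol off its reaction energy at B3LYP-D3(BJ)/def2-SVP to estimate the one at B3LYP-D3(BJ)/def2-TZVP, give or take 1.1 kcal/mol (how far the span above reaches from its median); the margin tells how well the one level can stand in for the other in this class, not how accurate either is. On this step: 17.1 kcal/mol less 6.6 kcal/mol gives 10.5 kcal/mol, against 10.6 kcal/mol at B3LYP-D3(BJ)/def2-TZVP, a gap of 0.1 kcal/mol, inside the margin.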